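The question is how high the barrier of the step below stands, how long its two forming bonds are at the transition state, and where on the path that transition state lies. A forecaster working blind could see the two structures, the bonds that change, the level of theory, the medium and what was asked; it could see no number of the calculation. The structures were these: `COC(=O)[N-:6]/[N+:1](C)=[N:3]/C.c1coc([C:2]#[CH:5])n1>>COC(=O)[N:6]1[N:1](C)[N:3](C)[CH:5]=[C:2]1c1ncco1`. The step drawn here, read from left to right, is a 1,3-dipolar cycloaddition of an azimine to an alkyne. Partner A is `C/[N:3]=[N+:1](\C)[N-:6]C(=O)OC`, which bears N1, N3 and N6, and partner B is `[CH:5]#[C:2]c1ncco1`, which bears C2 and C5.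

Partner A is a chain of three nitrogens. N6 carries the ester group and a formal negative charge, N1 in the middle carries a methyl group and a formal positive charge, and N3 carries the other methyl group. Partner B has a triple bond between C2 and C5. C5 is the terminal carbon with its hydrogen, and C2 is joined to the oxazole ring at the ring carbon between oxygen and nitrogen. Two bonds form, N3-C5 and N6-C2, and N3-N1 drops to a single bond. The drawn product is a five-membered ring of N1, N3, C5, C2 and N6, with a double bond between C5 and C2.

From these structures the forecaster reasoned that the ester group would pull charge out of N6 and tame that end of the dipole. It thought that N3 would remain a decent electrophile. The forecaster pictured C5 as the open and electron-rich end of the alkyne, but was probably mistaken about the polarity, since the oxazole's C=N should make C5 the electron-poor end. It expected N3 reaching C5 to be the interaction leading the way. The forecaster expected C2 to lag in its bond to N6 because the oxazole ring on that carbon would keep N6 away. The forecaster concluded that the N3-C5 distance would be clearly the shorter of the two at the transition state and that both distances would stay well above a full bond. The transition state should then be central on the path, shifted neither toward the reactants nor toward the product. For the barrier the forecaster reasoned that a stabilised dipole would make the step not especially fast. It expected the oxazole ring to help somewhat by conjugating with the triple bond and lowering its empty orbitals. The forecaster argued that an electronic barrier plus the entropic cost of uniting two molecules would give the free-energy barrier.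

Now the calculation, beginning with the geometry. The path has a single stage. At the saddle point the reacting atoms form a ring of five atoms. The optimised saddle point has N3-C5 measuring 1.96 Å at the transition state. On this distance, the forecast of 2.15 Å for N3-C5 is 0.19 Å longer than the calculated value. At the carbon bearing the oxazole ring the computed structure has N6-C2 measuring 2.43 Å. The forecast of 2.38 Å for N6-C2 is 0.05 Å shorter than the calculated value and counts as a hit. For scale, the path ends with N3-C5 measuring 1.40 Å at the product end of the path and N6-C2 measuring 1.43 Å.

The charges are IAO charges and the bond orders are of Wiberg's kind, in the IAO basis, at B3LYP-D3(BJ)/def2-SVP. How far have the two forming bonds come at the saddle point? The computed structure carries a bond order of 0.42 for N3-C5 at the transition state and a bond order of 0.19 for N6-C2. The bonds already present in the partners show a bond order of 2.42 for C5-C2, a bond order of 1.31 for N3-N1 and a bond order of 1.30 for N1-N6. N3-C5 stands at 38% of its change in bond order, and N6-C2 stands at 19% of its change in bond order. On average the two forming bonds stand at 28% of their change in bond order. The blind forecast that the transition state would be central does not hold: the transition state is early.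

Next comes the electronic side of the encounter. Between the partners, partner A has given up 0.08 e of charge at the transition state, and partner B has taken up 0.08 e of charge at the transition state. Taken apart, partner A has the HOMO of partner A at -6.4 eV at B3LYP-D3(BJ)/def2-SVP and the LUMO of partner A at -1.7 eV at B3LYP-D3(BJ)/def2-SVP. Partner B has the HOMO of partner B at -6.8 eV at B3LYP-D3(BJ)/def2-SVP and the LUMO of partner B at -1.3 eV at B3LYP-D3(BJ)/def2-SVP. The gap from the HOMO of partner A to the LUMO of partner B at B3LYP-D3(BJ)/def2-SVP, 5.0 eV, and the gap from the HOMO of partner B to the LUMO of partner A at B3LYP-D3(BJ)/def2-SVP, 5.1 eV, are about the same.

That leaves the energies. For these, energies are given in free energy (harmonic, 1 M) at M06-2X/def2-TZVP//B3LYP-D3(BJ)/def2-SVP in the gas phase, unless something else is named, and a barrier is counted from the separated molecules. The price of reaching the saddle point splits into distortion and interaction: the 7.7 kcal/mol of electronic energy to distort partner A, the 9.6 kcal/mol of electronic energy to distort partner B and the electronic interaction energy of -13.4 kcal/mol between them add up to the barrier of 3.9 kcal/mol in electronic energy above the separated molecules at B3LYP-D3(BJ)/def2-SVP in the gas phase. Between the two ends of the step stands a reaction energy of -46.6 kcal/mol in free energy (harmonic, 1 M) between the separate, relaxed molecules of the two sides at M06-2X/def2-TZVP//B3LYP-D3(BJ)/def2-SVP in the gas phase. For the barrier itself, keeping the structures of the saddle point and of the minima on both sides as B3LYP-D3(BJ)/def2-SVP gave them, the barrier in free energy (harmonic, 1 M) above the separated molecules in the gas phase is 15.5 kcal/mol at B3LYP-D3(BJ)/def2-SVP, 15.6 kcal/mol at B3LYP-D3(BJ)/6-31G(d), 21.9 kcal/mol at ωB97X-D/6-311+G(d,p), 23.8 kcal/mol at ωB97X-D/def2-TZVP and 22.6 kcal/mol at M06-2X/def2-TZVP. The blind forecast of 22.0 kcal/mol for the barrier in free energy (harmonic, 1 M) above the separated molecules at M06-2X/def2-TZVP//B3LYP-D3(BJ)/def2-SVP in the gas phase lies 0.6 kcal/mol under the calculated value and counts as a hit.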